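`c12c(NC([C@]1(c1cnccc1)c1cc(c[c:1]c1OC[CH:3]=[CH2:9])C(C)(C)C)=O)cccc2`

I start with the bonds C3-C1 and C9-C3 in `c12c(NC([C@]1(c1cnccc1)c1cc(c[c:1]c1OC[CH:3]=[CH2:9])C(C)(C)C)=O)cccc2>>c1c2NC([C@](c2ccc1)(c1cnccc1)c1c2[c:1]([C@H:3]([CH2:9])CO2)cc(C(C)(C)C)c1)=O`. C3-C1 forms. C9-C3 turns into a single bond. No bond in the drawing breaks.

Now the neighbours. C1 is the ring carbon with the open valence. The ring carbon next to it carries the ether oxygen. That oxygen holds a methylene group, and this methylene is bonded to C3. C3 bears one hydrogen and has a double bond to C9, the terminal methylene. The oxygen-bearing carbon has a second ring neighbour, and that one carries a quaternary carbon with a pyridine ring and a lactam ring. A tert-butyl group stands two ring bonds from C1. In the product, C3 is bonded to C1, and C9 is a methylene group with the open valence.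

The step is a closure of a five-membered ring by an aryl radical at an allyl group.

I have two questions. How far apart are C3 and C1 in the transition state? And how long is C9-C3 there?

For the double bond I note C9-C3 of length 1.32 Å in the path's first minimum. The computation yields C3-C1 of length 2.32 Å in the transition structure and C9-C3 at 1.34 Å in the transition state. The closed ring shows C3-C1 of length 1.52 Å at the end of the path and C9-C3 at 1.48 Å at the path's end.

How high is the climb? One convention now: the zero is the minimum on the reactant side, with gas-phase free energy (298 K and 1 atm, Grimme's treatment of low modes). The neural network potential OrbMol v2 gave both energies and geometries. For this ring closure I get a 3.6 kcal/mol barrier. The path began from a single starting conformer.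

Where does the step finish? I write down a -32.8 kcal/mol reaction energy between the two end minima. The potential aims to copy ωB97M-V/def2-TZVPD.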